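`CC(=O)[C:3]#[N+:1][O-:5].CN(C)C(=O)[CH:6]=[CH2:8]`

The bonds change inside a ring of five atoms: C3, N1 and O5 from one partner, C8 and C6 from the other. The three-atom partner is `CC(=O)[C:3]#[N+:1][O-:5]`, an acetyl group on a carbon that is triply bonded to a positively charged nitrogen, which in turn carries a negatively charged oxygen. The two-atom partner is `CN(C)C(=O)[CH:6]=[CH2:8]`, a vinyl group attached to the carbonyl carbon of a dimethylamide group. C6 is the alkene carbon that bears the amide, and C8 is the free methylene end.

The product is `CC(=O)[C:3]1=[N:1][O:5][CH2:8][C@H:6]1C(=O)N(C)C`. Reading it against the starting materials, C3-C6 forms and O5-C8 forms, and these two new bonds close the ring. As drawn, the triple bond C3-N1 drops to a double bond, and the alkene bond C6-C8 drops to a single bond. The acetyl group stays on C3 and the amide stays on C6, so the two carbonyl-bearing carbons end up as neighbours in the ring, with the oxygen joined to the methylene carbon.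

That leaves the practical questions. How high is the barrier? Where on the way from reactants to product does the top of the hill lie? What do the two new bonds look like at a point on the reactant side, and again on the product side? Does the path stop anywhere in between?

Two conventions are needed to follow the path. On energies, barriers are counted from the complex of the two partners; unless something else is named they are given in electronic energy, in the gas phase, at B3LYP-D3(BJ)/def2-SVP. On bonding, the bond orders are of Wiberg's kind, in the IAO basis.

Start on the reactant side and look at the two gaps that have to close, carbon to carbon and oxygen to carbon. In the calculation, at 25% of the stretch of the path in which the bonds change the electronic energy at B3LYP-D3(BJ)/def2-SVP in the gas phase is 13.9 kcal/mol above the complex of the two partners, with C3-C6 at 2.33 Å (bond order 0.18), O5-C8 at 2.43 Å (0.15).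

The next thing to ask is where the summit stands. Along this path the transition state lies at 33% of the stretch of the path in which the bonds change, and judged by how far the bond changes have come, the transition state is early. The summit corresponds to a barrier in electronic energy above the complex of the two partners at B3LYP-D3(BJ)/def2-SVP in the gas phase that comes to 14.3 kcal/mol. A single-point energy on the same geometries yields a barrier in electronic energy above the complex of the two partners at ωB97M-V/def2-TZVP//B3LYP-D3(BJ)/def2-SVP in the gas phase that comes to 16.6 kcal/mol.

Is there a resting place beyond the summit? For the profile as a whole, the path has a single stage.

For how the two new bonds develop, each has its own marker. The computed bond orders show that C3-C6 reaches half of its change at 49% of the stretch of the path in which the bonds change. For the other contact, O5-C8 reaches half of its change at 56% of that stretch.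

Now move to the product side and look at the same two contacts again, along with the energy measured against the starting complex. Here the optimised path shows that at 74% of the stretch of the path in which the bonds change the electronic energy at B3LYP-D3(BJ)/def2-SVP in the gas phase is 6.8 kcal/mol below the complex of the two partners, with C3-C6 at 1.75 Å (bond order 0.80), O5-C8 at 1.95 Å (0.64).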